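The bonds to be made and broken, by atom label, can be read off the reaction as drawn: `CO[C:3]1=[C:9](O[Si](C)(C)C)[CH2:2][N:1]=[N:8][CH2:5]1>>CO[C:3]([C:9](O[Si](C)(C)C)=[CH2:2])=[CH2:5].[N:1]#[N:8]`. The step drawn here, read from left to right, is a retro-Diels-Alder loss of dinitrogen from a 3,6-dihydropyridazine to a diene. Two bonds break, C2-N1 and C5-N8, both single bonds between carbon and nitrogen. N8-N1 is drawn as a double bond in the reactant and rises to a triple bond in the dinitrogen that leaves, `[N:1]#[N:8]`. C2-C9 rises to a double bond, C3-C5 rises to a double bond, and C9-C3 drops to a single bond. The reactant, `CO[C:3]1=[C:9](O[Si](C)(C)C)[CH2:2][N:1]=[N:8][CH2:5]1`, is a six-membered ring holding four carbons and two nitrogens. Going round it, the atoms run C3, C9, C2, N1, N8, C5 and back to C3. C2 and C5 are the two methylene carbons of the ring; each bears two hydrogens and stands between a nitrogen and one end of the ring's carbon-carbon double bond, C2 beside C9 and C5 beside C3. C3 bears a methoxy group and C9 a trimethylsilyloxy group, each attached through its oxygen, so the two ends of that double bond carry different groups. N1 and N8 bear nothing beyond their ring bonds. The two oxygen groups stay on their carbons throughout, and no hydrogen changes place. What is new in the diene, `[CH2:5]=[C:3](OC)[C:9](=[CH2:2])O[Si](C)(C)C`, is an open chain of four carbons with a methylene end at C2 and another at C5, the ring having gone with the loss of the two nitrogens. The geometries come from B3LYP-D3(BJ)/def2-SVP; the barriers, electronic energies in the gas phase, count from the reactant at its lowest located minimum. At M06-2X/def2-TZVP this step's barrier is 12.5 kcal/mol, at ωB97M-V/def2-TZVP 13.2 kcal/mol: a move by +0.7 kcal/mol. Over 326 steps of the class, computed alike, that change has a median of +1.1 kcal/mol; its middle eight tenths run from +0.9 kcal/mol to +1.5 kcal/mol: this step lies under the lower end of that span. What to allow for on a next step of this class computed alike: 0.4 kcal/mol around the barrier at M06-2X/def2-TZVP with the class's median added, as in eight of ten or more of these steps. Held against this step: the sum, 13.6 kcal/mol, lies 0.4 kcal/mol from the barrier at ωB97M-V/def2-TZVP, 13.2 kcal/mol: inside the allowance.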